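In the reaction as drawn, `CC(C)(C)[C:6]1=[C:5](C)[CH2:4][O:7][C:2](=O)[CH2:3]1>>CC(C)(C)[C:6]([C:5](C)=[CH2:4])=[CH2:3].O=[C:2]=[O:7]`, a tert-butyl group sits on C6 and a methyl group on C5, the two carbons of the ring double bond. Their ring neighbours, C3 on the side of C6 and C4 on the side of C5, are methylene carbons, each bearing two hydrogens. C3 is bonded to the carbonyl carbon C2, and C4 is bonded to the ring oxygen O7, which links it to C2 through the ester group. The reactant is one six-membered ring that holds a single oxygen atom. In this step two bonds break, C3-C2 and C4-O7, and the ring opens at both places. On the carbon side, C3-C6 rises to a double bond, C5-C4 rises to a double bond, and C6-C5 drops to a single bond. The new open-chain diene ends in the methylene carbons C3 and C4, each now doubly bonded to its neighbour. On the other side, O7-C2 rises to a double bond, and C2, now doubly bonded to two oxygen atoms, leaves as carbon dioxide. A card (the numbers of one class's reactions, counted together) of this reaction's class rests on 45 reactions that we have computed ourselves; each is, as drawn, a retro-hetero-Diels-Alder loss of carbon dioxide from a 3,6-dihydro-2-pyranone to a diene; without exception they start from a 3,6-dihydro-2-pyranone with groups at positions 4 and 5, neither of them an aryl or hetaryl group; in all they have 9 to 12 non-hydrogen atoms. The setting: electronic energy, ωB97M-V/def2-TZVP//B3LYP-D3(BJ)/def2-SVP, the gas phase; a barrier is measured from the minimum at the reactant end of the path. The card's median barrier is 45.3 kcal/mol, and eight of ten of its barriers lie between 36.4 kcal/mol and 50.5 kcal/mol. How far the median of the others carries as an estimate, the members show: left out in turn and given it, they are missed by 3.3 kcal/mol on the mean; for 58% of them it lies within two kcal/mol. Without this reaction in the count the card's median, its estimate, is 45.4 kcal/mol. The calculation on this reaction itself puts the barrier at 44.5 kcal/mol. That lies inside the span of the card's middle eight tenths. The estimate came out 0.9 kcal/mol too high, a miss smaller than the card's mean error of 3.3 kcal/mol. At the saddle point, for C3-C2 eight of ten of the card's reactions have 1.69 Å to 1.80 Å, the card estimates 1.75 Å, and the calculation gives 1.73 Å; for C4-O7 eight of ten of the card's reactions have 2.14 Å to 2.22 Å, the card estimates 2.18 Å, and the calculation gives 2.23 Å.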